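Start with which groups sit on the reacting atoms in `CC(=O)O/[CH:4]=[CH:8]\[CH:9]=[CH2:7].C[C:3]#[C:5]C#N>>CC(=O)O[C@H:4]1[CH:8]=[CH:9][CH2:7][C:5](C#N)=[C:3]1C`. C4 carries the acetoxy group through its oxygen and stands at one end of the diene, with C8 as its neighbour. C7, at the other end, is a bare methylene end, with C9 next to it. On the alkyne, C3 carries a methyl group and C5 a cyano group. C4-C3 and C7-C5 are the two bonds that form, so a six-membered ring closes through C4, C8, C9, C7, C5 and C3. In the drawn product, C9-C8 has risen to a double bond, C7-C9 and C8-C4 have dropped to single bonds, and C5-C3 is a double bond where the alkyne had a triple bond. The step drawn here, read from left to right, is a Diels-Alder reaction with an alkyne as the dienophile.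

What has to be known before a barrier means anything? To begin with, the level it belongs to. At the saddle point the reacting atoms form a ring of six atoms. That saddle point and the minima on both sides were optimised at B3LYP-D3(BJ)/def2-SVP, and every other level is a single point on those geometries. Two questions stay open. How high is the barrier at each level? And how far does each number lie from the one at the geometry's own level?

The setting, unless another is named: electronic energy, B3LYP-D3(BJ)/def2-SVP, the gas phase, with a barrier measured from the separated molecules. The calculation puts this step at a barrier that comes to 19.7 kcal/mol above the separated molecules, in electronic energy at B3LYP-D3(BJ)/def2-SVP in the gas phase.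

Now hold the geometries still and swap the basis set: what does a single point say? One such calculation gives a barrier that comes to 18.5 kcal/mol above the separated molecules, in electronic energy at B3LYP-D3(BJ)/6-31G(d)//B3LYP-D3(BJ)/def2-SVP in the gas phase. A second basis set brings a barrier that comes to 22.8 kcal/mol above the separated molecules, in electronic energy at B3LYP-D3(BJ)/def2-TZVP//B3LYP-D3(BJ)/def2-SVP in the gas phase. And with another functional on the original basis set? There the computed value is a barrier that comes to 18.3 kcal/mol above the separated molecules, in electronic energy at PBE0-D3(BJ)/def2-SVP//B3LYP-D3(BJ)/def2-SVP in the gas phase. Two levels remain, and they share a third functional. One of them yields a barrier that comes to 22.1 kcal/mol above the separated molecules, in electronic energy at M06-2X/6-31G(d)//B3LYP-D3(BJ)/def2-SVP in the gas phase. The other yields a barrier that comes to 23.5 kcal/mol above the separated molecules, in electronic energy at M06-2X/6-311+G(d,p)//B3LYP-D3(BJ)/def2-SVP in the gas phase.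

What about the two ends of the step, the separated reactants and the product? The geometry's own level has a reaction energy that comes to -60.2 kcal/mol between the separate, relaxed molecules of the two sides, in electronic energy at B3LYP-D3(BJ)/def2-SVP in the gas phase. Taken in the same order, the single points start with a reaction energy that comes to -61.6 kcal/mol between the separate, relaxed molecules of the two sides, in electronic energy at B3LYP-D3(BJ)/6-31G(d)//B3LYP-D3(BJ)/def2-SVP in the gas phase. Next stands a reaction energy that comes to -54.6 kcal/mol between the separate, relaxed molecules of the two sides, in electronic energy at B3LYP-D3(BJ)/def2-TZVP//B3LYP-D3(BJ)/def2-SVP in the gas phase. Then comes a reaction energy that comes to -69.7 kcal/mol between the separate, relaxed molecules of the two sides, in electronic energy at PBE0-D3(BJ)/def2-SVP//B3LYP-D3(BJ)/def2-SVP in the gas phase. The last two are a reaction energy that comes to -64.5 kcal/mol between the separate, relaxed molecules of the two sides, in electronic energy at M06-2X/6-31G(d)//B3LYP-D3(BJ)/def2-SVP in the gas phase and a reaction energy that comes to -60.5 kcal/mol between the separate, relaxed molecules of the two sides, in electronic energy at M06-2X/6-311+G(d,p)//B3LYP-D3(BJ)/def2-SVP in the gas phase.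

That leaves the second question, asked of each barrier in turn. For the opening single point, in electronic energy in the gas phase, the change from B3LYP-D3(BJ)/def2-SVP to B3LYP-D3(BJ)/6-31G(d)//B3LYP-D3(BJ)/def2-SVP lowers the barrier, counted from the separated molecules, by 1.2 kcal/mol. For the next one, in electronic energy in the gas phase, the change from B3LYP-D3(BJ)/def2-SVP to B3LYP-D3(BJ)/def2-TZVP//B3LYP-D3(BJ)/def2-SVP raises the barrier, counted from the separated molecules, by 3.1 kcal/mol. Turning to the second functional, in electronic energy in the gas phase, the change from B3LYP-D3(BJ)/def2-SVP to PBE0-D3(BJ)/def2-SVP//B3LYP-D3(BJ)/def2-SVP lowers the barrier, counted from the separated molecules, by 1.4 kcal/mol. With the third functional, in electronic energy in the gas phase, the change from B3LYP-D3(BJ)/def2-SVP to M06-2X/6-31G(d)//B3LYP-D3(BJ)/def2-SVP raises the barrier, counted from the separated molecules, by 2.4 kcal/mol. And for the final level, in electronic energy in the gas phase, the change from B3LYP-D3(BJ)/def2-SVP to M06-2X/6-311+G(d,p)//B3LYP-D3(BJ)/def2-SVP raises the barrier, counted from the separated molecules, by 3.8 kcal/mol.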